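The bonds to make and break can be read straight off the drawing: `CC(C)(C)[C:4]([C-:2](C#N)[N+:3](C)=[CH2:9])=[O:6]>>CC(C)(C)[C:4]1=[C:2](C#N)[N:3](C)[CH2:9][O:6]1`. As drawn, from left to right, this step is a ring closure of an acyl azomethine ylide to a 4-oxazoline. C9-O6 is the new bond, and it closes the ring. No sigma bond is cut in this step; what goes on the way across is double-bond character. N3-C9 drops to a single bond. C4-O6 drops to a single bond as well, so the ketone carbonyl is gone from the product side. C2-C4 rises to a double bond.

The reactant is an open-chain molecule, neutral overall, that carries two formal charges: plus on N3 and minus on C2. N3 is an iminium nitrogen, with C9 as the methylene end of that double bond. C4 is a ketone carbon and O6 is its oxygen. The product has no formal charges. It is a five-membered ring holding one oxygen, one nitrogen and one carbon-carbon double bond. In it, O6 is the oxygen of an enol ether, bonded to C4 and to C9, and N3 is a neutral amine nitrogen. At the reacting atoms, a tert-butyl group sits on C4, the cyano group on C2 and a methyl group on N3, while C9 bears two hydrogens.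

Throughout this class one molecule becomes another; the two reaction energies told here are taken between the reactant and the product, each at its lowest located minimum, as the product side's energy less the reactant side's; everything here is at B3LYP-D3(BJ)/def2-SVP in the gas phase, the geometries and harmonic frequencies too. For this step the calculation gives a reaction energy of -4.5 kcal/mol in electronic energy and of -3.7 kcal/mol with zero-point energy: its correction is +0.8 kcal/mol. The correction is a change in zero-point energy, the energy that every vibration keeps even at absolute zero: as many molecules leave as entered, and what changes is how stiff the vibrations are. Across all classes, over 17,607 computed steps in which one molecule becomes another (none larger than 26 non-hydrogen atoms), the median of the corrections is 0.0 kcal/mol and four in five fall between -0.9 kcal/mol and +1.9 kcal/mol; for any such step of a class not counted here the rule by the count of molecules lets the electronic reaction energy stand as the estimate; margin 1.9 kcal/mol. For the 55 steps counted in this class alone the correction has a median of +1.1 kcal/mol and spans +0.9 kcal/mol to +1.3 kcal/mol in four cases of five; this step's own correction lies under that range. For a further step of the class: add 1.1 kcal/mol to its electronic reaction energy to obtain the one with zero-point energy; margin 0.2 kcal/mol (how far that range reaches from its median: at least four in five of the counted steps stay within that margin); the two margins come from how far the corrections scatter; the error of the level itself is in neither. Worked on this step, the rule by the count of molecules keeps -4.5 kcal/mol; the calculation has -3.7 kcal/mol; the two lie 0.8 kcal/mol apart, inside the count's margin of 1.9 kcal/mol. By the class's rule the estimate is -4.5 kcal/mol plus 1.1 kcal/mol, or -3.4 kcal/mol: a gap of 0.3 kcal/mol to the computed -3.7 kcal/mol, outside that rule's margin of 0.2 kcal/mol; on this step the class's rule is the closer of the two.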